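`[CH2:5]=[CH:2][CH2:7][O:9][CH:1]=[CH2:4]`

Both substrates share one skeleton, an allyl group joined through O9 to a vinyl carbon: `[CH2:5]=[CH:2][CH2:7][O:9][CH:1]=[CH2:4]` and `CO[C:1]([O:9][CH2:7][CH:2]=[CH2:5])=[CH2:4]`. In the drawn reaction `[CH2:5]=[CH:2][CH2:7][O:9][CH:1]=[CH2:4]>>[CH2:5]([CH:2]=[CH2:7])[CH2:4][CH:1]=[O:9]` C4-C5 forms and O9-C7 breaks, and the product carries a carbonyl group at C1. The single alteration sits on C1. This atom bears a hydrogen in one substrate and a methoxy group in the other. C1 itself is bonded to O9 on one side and to C4 on the other, so the varied group stands next to one end of each of the two bonds in question. In both cases the reacting atoms form a ring of six atoms at the transition state, in the chair shape.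

From the structures alone, the forecaster reasoned that the breaking of the bond to oxygen would run ahead of the making of the carbon-carbon bond. It reasoned that C1 and the allyl fragment would then carry some positive character, and that a lone pair of the added oxygen would feed into this demand. The forecaster argued that the ester carbonyl group being made would be better stabilised than an aldehyde carbonyl group. It thought that the two oxygens would also stabilise the starting material, but that the gain at the transition state would outweigh this. The forecaster expected the methoxy member to have the lower barrier.

A convention for the energies: unless something else is named, an energy here is an electronic energy at ωB97M-V/def2-TZVP on geometries from B3LYP-D3(BJ)/def2-SVP in the gas phase, and a barrier is counted from the reactant at its lowest located minimum. On the direction of the effect, the blind forecast that the methoxy member would have the lower barrier holds: the barrier in electronic energy above the reactant at its lowest located minimum at ωB97M-V/def2-TZVP//B3LYP-D3(BJ)/def2-SVP in the gas phase for the hydrogen member, 33.4 kcal/mol, is higher than that for the methoxy member, 24.5 kcal/mol. The blind forecast of 4.0 kcal/mol for the gap by which the methoxy member would lie below the other, both barriers taken in electronic energy above the reactant at its lowest located minimum at ωB97M-V/def2-TZVP//B3LYP-D3(BJ)/def2-SVP in the gas phase, came out 4.9 kcal/mol too small. Set side by side, the barrier in electronic energy above the reactant at its lowest located minimum at ωB97M-V/def2-TZVP//B3LYP-D3(BJ)/def2-SVP in the gas phase of the methoxy member lies 8.9 kcal/mol below that of the hydrogen member.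

The transition states can now be taken bond by bond; the charges are IAO charges and the bond orders are of Wiberg's kind, in the IAO basis, at B3LYP-D3(BJ)/def2-SVP. The bond to ask about at once is O9-C7, whose oxygen is attached to the substituted carbon. According to the calculation, the share of its change in bond order that O9-C7 has made at the transition state of the methoxy member, 46%, is smaller than that at the transition state of the hydrogen member, 53%. For the new carbon-carbon bond, C4-C5 stands at 32% of its change in bond order at the transition state of the hydrogen member, and C4-C5 stands at 27% of its change in bond order at the transition state of the methoxy member. Within each member, O9-C7 is further along than C4-C5 at the transition state of the hydrogen member, and at the transition state of the methoxy member, O9-C7 is further along than C4-C5. As to position along the path, the transition state of the hydrogen member is central, and the transition state of the methoxy member is early. Where the step ends is also affected: the reaction energy in electronic energy between the separate, relaxed molecules of the two sides at ωB97M-V/def2-TZVP//B3LYP-D3(BJ)/def2-SVP in the gas phase for the methoxy member, -36.7 kcal/mol, is lower than that for the hydrogen member, -17.5 kcal/mol.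

The charges remain. On the allyl side, the two members are about the same in the charge on C7 and the charge on C5, all at the transition state. The oxygen shows a charge of -0.41 e on O9 at the transition state of the hydrogen member and a charge of -0.43 e on O9 at the transition state of the methoxy member. At the vinyl terminus, the charge on C4 at the transition state of the methoxy member, -0.36 e, is more negative than that at the transition state of the hydrogen member, -0.32 e. Which charge goes with the barrier in this pair?

In this pair the lower barrier in electronic energy above the reactant at its lowest located minimum at ωB97M-V/def2-TZVP//B3LYP-D3(BJ)/def2-SVP in the gas phase goes with the more negative charge on C4 at the transition state.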